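Two molecules meet here, `C/[N+:6]([CH2-:4])=[CH:9]\[C:2](C)=O` and `c1cncc([C:1]#[CH:8])c1`. N6 stands between two carbons and bears a methyl group. As drawn, it is joined to C9 by a double bond and carries the positive charge, while C4 carries the negative one. C4 is a bare methylene end with no substituent. C9 carries one hydrogen and an acetyl group, whose carbonyl carbon is C2. The alkyne has a pyridyl ring on C1 and only a hydrogen on C8.

The two carbon ends C4 and C9 each have to find one end of the triple bond, and there are two ways to pair them. On the path named substituted carbon at unsubstituted carbon, C9-C8 forms and C4-C1 forms, giving `C[C:2](=O)[C@@H:9]1[CH:8]=[C:1](c2cccnc2)[CH2:4][N:6]1C`. On the path named substituted carbon at substituted carbon, C9-C1 forms and C4-C8 forms, giving `C[C:2](=O)[C@H:9]1[C:1](c2cccnc2)=[CH:8][CH2:4][N:6]1C`. Each product holds a five-membered ring. C1 and C8 stay joined in both, now by a double bond as drawn, and N6-C9 drops to a single bond. On the substituted carbon at substituted carbon side, the ring-bearing C1 is bonded directly to the acetyl-bearing C9. On the other side, C8 lies between them.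

Which pairing should suit these structures? The forecaster reasoned that the acetyl group would pull negative charge out of the dipole and onto its oxygen. It reasoned that C9 would then be the weaker nucleophile, and that C4 would have the largest coefficient in the occupied frontier orbital. The forecaster thought that the pyridyl ring would polarise the vacant orbital of the alkyne toward the terminal carbon C8. It judged that the pyridyl ring and the acetyl group would tolerate each other as neighbours in the ring. The forecaster argued that C4 with C8 would be the best electronic match. The forecaster expected that the substituted carbon at substituted carbon path would have the lower barrier, and it guessed a size for the gap.

The setting, unless another is named: electronic energy, ωB97M-V/def2-TZVP//B3LYP-D3(BJ)/def2-SVP, the gas phase, with a barrier measured from the separated molecules. On the two barriers, the blind forecast that the substituted carbon at substituted carbon path would have the lower barrier holds: the barrier in electronic energy above the separated molecules at ωB97M-V/def2-TZVP//B3LYP-D3(BJ)/def2-SVP in the gas phase on the substituted carbon at unsubstituted carbon path, 4.6 kcal/mol, is higher than that on the substituted carbon at substituted carbon path, 2.3 kcal/mol. The blind forecast of 2.0 kcal/mol for the gap by which the substituted carbon at substituted carbon path would lie below the other, both barriers taken in electronic energy above the separated molecules at ωB97M-V/def2-TZVP//B3LYP-D3(BJ)/def2-SVP in the gas phase, came out 0.3 kcal/mol too small, which counts as a hit.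

Set side by side in the calculation, the barrier in electronic energy above the separated molecules at ωB97M-V/def2-TZVP//B3LYP-D3(BJ)/def2-SVP in the gas phase of the substituted carbon at unsubstituted carbon path lies 2.3 kcal/mol above that of the substituted carbon at substituted carbon path. The substituted carbon at substituted carbon path is favoured over the substituted carbon at unsubstituted carbon path, of the paths computed.

What do the two transition states look like? By bond order is meant the Wiberg bond order in the IAO basis, by charge the IAO charge, at B3LYP-D3(BJ)/def2-SVP. The transition state is early in both paths. Where C9 meets C8 and C4 meets C1, C9-C8 has covered 28% of the way to its product bond order at the transition state of the substituted carbon at unsubstituted carbon path, and C4-C1 has covered 23% of the way to its product bond order. Where C9 meets C1 and C4 meets C8, C9-C1 has covered 13% of the way to its product bond order at the transition state of the substituted carbon at substituted carbon path, and C4-C8 has covered 29% of the way to its product bond order. Of this pair of contacts, at the transition state of the substituted carbon at substituted carbon path, C4-C8 is further along than C9-C1.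

How is charge spread over the reacting carbons? At the methylene end, the charge on C4 at the transition state of the substituted carbon at substituted carbon path, -0.20 e, and that at the transition state of the substituted carbon at unsubstituted carbon path, -0.20 e, are about the same. The acetyl-bearing carbon shows -0.19 e on C9 at the transition state of the substituted carbon at substituted carbon path and -0.17 e on C9 at the transition state of the substituted carbon at unsubstituted carbon path. The terminal alkyne carbon shows -0.23 e on C8 at the transition state of the substituted carbon at substituted carbon path and -0.22 e on C8 at the transition state of the substituted carbon at unsubstituted carbon path. The ring-bearing alkyne carbon shows -0.05 e on C1 at the transition state of the substituted carbon at substituted carbon path and -0.08 e on C1 at the transition state of the substituted carbon at unsubstituted carbon path.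

What of the products themselves? The reaction energy in electronic energy between the separate, relaxed molecules of the two sides at ωB97M-V/def2-TZVP//B3LYP-D3(BJ)/def2-SVP in the gas phase on the substituted carbon at substituted carbon path, -76.2 kcal/mol, and that on the substituted carbon at unsubstituted carbon path, -75.6 kcal/mol, are about the same.

The barriers can also be read at the level of the geometries: the barrier in electronic energy above the separated molecules at B3LYP-D3(BJ)/def2-SVP in the gas phase on the substituted carbon at substituted carbon path, -2.7 kcal/mol, is lower than that on the substituted carbon at unsubstituted carbon path, 1.6 kcal/mol.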